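Here is what we have on the board: `FC(F)(F)[C+]([CH:5]=[CH2:7])[C:2](C(F)(F)F)=[CH2:8]>>FC(F)(F)C1=[C:2](C(F)(F)F)[CH2:8][CH2:7][CH+:5]1`. Let us take the reacting atoms one at a time. C8 is a methylene end, doubly bonded to C2, and C2 carries a trifluoromethyl group. C7 is the other methylene end, doubly bonded to C5, and C5 carries one hydrogen. C2 and C5 are both joined to the same central carbon, which bears the formal positive charge and the second trifluoromethyl group. Reading along the chain, we meet C7, C5, the central carbon, C2 and C8: five carbons in a row, with the two trifluoromethyl groups on neighbouring carbons.

Now we move to the right of the arrow, where the chain has become a ring. It is a five-membered ring. The new bond is C7-C8, joining the two methylene ends. C5-C7 drops to a single bond, and C2-C8 drops to a single bond. The carbon that held the formal charge on the left is now doubly bonded to C2, and it keeps its trifluoromethyl group. The formal charge stands on C5, which still carries its hydrogen. C7 and C8 are ring methylene carbons, each with its two hydrogens.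

The step drawn here, read from left to right, is a 4 pi electrocyclic ring closure of a pentadienyl cation.

We want energies and bond orders next, so let us fix our conventions. Unless something else is named, an energy here is an electronic energy at B3LYP-D3(BJ)/def2-SVP in the gas phase, and a barrier is counted from the minimum at the reactant end of the path. Bond orders are Wiberg bond orders in the IAO basis and charges are IAO charges.

Where does the transition state lie? The transition state comes at 36% of the stretch of the path in which the bonds change. Judged by how far the bond change has come at the transition state, 24% (under 40% early, over 60% late), the transition state is early; the per cent of the stretch says where it lies on the way, which is another measure.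

How high does the transition state stand? The calculation gives a 3.2 kcal/mol barrier in electronic energy above the minimum at the reactant end of the path at B3LYP-D3(BJ)/def2-SVP in the gas phase, and beside it a 2.0 kcal/mol barrier in electronic energy above the minimum at the reactant end of the path at ωB97M-V/def2-TZVP//B3LYP-D3(BJ)/def2-SVP in the gas phase. The path runs in one stage.

Let us keep our eyes on C7 and C8. How far apart are they at a point beyond the transition state? 51% into the stretch of the path in which the bonds change, the electronic energy at B3LYP-D3(BJ)/def2-SVP in the gas phase stands at 2.1 kcal/mol above the minimum at the reactant end of the path; C7-C8 is 2.15 Å long (bond order 0.46).

And where along the way is the new bond C7-C8 half changed? C7-C8 is half changed at 58% of the stretch of the path in which the bonds change.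

What do we find at C7 and C8 at the close of that stretch? 100% into the stretch of the path in which the bonds change, the electronic energy at B3LYP-D3(BJ)/def2-SVP in the gas phase stands at 19.9 kcal/mol below the minimum at the reactant end of the path; C7-C8 is 1.56 Å long (bond order 0.96).

The point at 100% of that stretch is not the path's end: its energy stands 6.7 kcal/mol above the minimum at the product end of the path. The calculation finds a reaction energy of -26.6 kcal/mol in electronic energy between the minima at the two ends of the path at B3LYP-D3(BJ)/def2-SVP in the gas phase.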